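Let us read this step from its drawing, starting with the groups on and next to the reacting atoms: `COC(OC)[C:3](=[O:5])[CH:2]=[C:7]=[O:1].C[C:10]#[CH:9]>>COC(OC)[c:3]1[o:5][cH:9][c:10](C)[c:7](=[O:1])[cH:2]1`. As drawn, from left to right, this step is a [4+2] cycloaddition of an alpha-oxoketene with an alkyne to a 4H-pyran-4-one. What do you see on the alpha-oxoketene? C3 carries a dimethoxymethyl group, a carbon with two methoxy groups and one hydrogen, and C3 is double-bonded to O5. C3 is also joined to C2, a carbon with one hydrogen, and C2 is double-bonded to C7, the ketene carbon, which holds O1. And on the alkyne? C10 carries a methyl group, and C9, at the other end of the triple bond, carries a hydrogen. Which bonds are new on the product side? Two bonds form: O5-C9 and C7-C10. What becomes of the multiple bonds you started with? O5-C3 drops to a single bond, C2-C7 drops to a single bond, C3-C2 rises to a double bond, and C9-C10, drawn triple in the alkyne, is a double bond in the product. The product is a six-membered ring of one oxygen and five carbons, with the methyl-bearing C10 next to the carbonyl carbon C7 and the dimethoxymethyl-bearing C3 next to O5. Reaction energies are differences between the separate, relaxed molecules of the two sides; both levels are run on one set of geometries, from B3LYP-D3(BJ)/def2-SVP; the comparison is of electronic energies in the gas phase. The reaction energy of this step is -54.0 kcal/mol at B3LYP/def2-SVP, -59.9 kcal/mol at B3LYP-D3(BJ)/def2-SVP: the reaction energy shifts by -5.9 kcal/mol. For this class (277 counted steps), the median shift is -6.0 kcal/mol, with eight of ten between -7.2 kcal/mol and -4.8 kcal/mol; this step is among those counted and lies inside that span. With a further step of this class in hand, the estimate of the reaction energy at B3LYP-D3(BJ)/def2-SVP is the value at B3LYP/def2-SVP less 6.0 kcal/mol, usually to within 1.2 kcal/mol (how far that span reaches from its median); that margin is on the change of level alone. Applied to this step, the rule turns -54.0 kcal/mol into -60.0 kcal/mol (less 6.0 kcal/mol), where B3LYP-D3(BJ)/def2-SVP gives -59.9 kcal/mol, a gap of 0.1 kcal/mol, inside the margin.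

How often such an estimate holds was counted on some computed cases of the class; for further cases it may hold less often.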